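`Cl[C:6]1=[CH:2][CH:3]=[CH:5]CC1.N#C[C:7]#[C:9]C#N`

Notes to self on what "the barrier" means for one saddle point. The ring where the bonds change has six atoms, C6, C2, C3, C5, C9 and C7, and the whole step is `Cl[C:6]1=[CH:2][CH:3]=[CH:5]CC1.N#C[C:7]#[C:9]C#N>>N#C[C:7]1=[C:9](C#N)[C@@H:5]2CC[C@@:6]1(Cl)[CH:2]=[CH:3]2`. As drawn, from left to right, this step is a Diels-Alder reaction with an alkyne as the dienophile.

Reading the left side: `Cl[C:6]1=[CH:2][CH:3]=[CH:5]CC1` is a six-membered ring with two double bonds, C6-C2 and C3-C5, joined through C2-C3. C6 carries the chlorine, and the remaining two ring atoms are methylene groups. In `N#C[C:7]#[C:9]C#N`, C7-C9 is a triple bond with a cyano group on each carbon. Two bonds form, C6-C7 and C5-C9. C2-C3 rises to a double bond. C6-C2 drops to a single bond, and so does C3-C5. C7-C9 is drawn triple on the left and double on the right. C6 still carries the chlorine in `N#C[C:7]1=[C:9](C#N)[C@@H:5]2CC[C@@:6]1(Cl)[CH:2]=[CH:3]2`.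

So what is open? How high is the saddle point? What becomes of that height as one kind of energy replaces the next? From which starting point is it counted, and how far apart do the starting points lie? Where does the step end?

What follows is electronic energy at ωB97M-V/def2-TZVP on geometries from B3LYP-D3(BJ)/def2-SVP in the gas phase, with each barrier counted from the separated molecules, wherever nothing else is named. The calculation gives this step a barrier of 15.6 kcal/mol at ωB97M-V/def2-TZVP//B3LYP-D3(BJ)/def2-SVP in the gas phase, in electronic energy, above the separated molecules.

Now the ladder of energies, rung by rung. Zero-point motion comes in with a barrier of 16.5 kcal/mol at ωB97M-V/def2-TZVP//B3LYP-D3(BJ)/def2-SVP in the gas phase, in electronic energy with zero-point energy, above the separated molecules. Enthalpy is the next rung, with a barrier of 16.0 kcal/mol at ωB97M-V/def2-TZVP//B3LYP-D3(BJ)/def2-SVP in the gas phase, in enthalpy, above the separated molecules. Then comes free energy, where the step has a barrier of 27.8 kcal/mol at ωB97M-V/def2-TZVP//B3LYP-D3(BJ)/def2-SVP in the gas phase, in free energy (harmonic, 1 atm), above the separated molecules. The low modes get their own treatment on the next rung, which carries a barrier of 28.3 kcal/mol at ωB97M-V/def2-TZVP//B3LYP-D3(BJ)/def2-SVP in the gas phase, in free energy (low modes after Grimme, 1 atm), above the separated molecules.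

A standard state names the reference at which a free energy is counted, and for dissolved molecules that reference is a fixed concentration in place of a fixed gas pressure. The harmonic treatment on this footing gives a barrier of 25.9 kcal/mol at ωB97M-V/def2-TZVP//B3LYP-D3(BJ)/def2-SVP in the gas phase, in free energy (harmonic, 1 M), above the separated molecules. The low-mode treatment on the same footing gives a barrier of 26.4 kcal/mol at ωB97M-V/def2-TZVP//B3LYP-D3(BJ)/def2-SVP in the gas phase, in free energy (low modes after Grimme, 1 M), above the separated molecules.

Now the zero of the count. Two partners offer two starting points: the separated molecules, or the complex that they form. The second starting point gives a barrier of 20.2 kcal/mol at ωB97M-V/def2-TZVP//B3LYP-D3(BJ)/def2-SVP in the gas phase, in electronic energy, above the complex of the two partners. The same zero carries a barrier of 22.0 kcal/mol at ωB97M-V/def2-TZVP//B3LYP-D3(BJ)/def2-SVP in the gas phase, in free energy (low modes after Grimme, 1 atm), above the complex of the two partners. Counted from the complex of the two partners the barrier in electronic energy at B3LYP-D3(BJ)/def2-SVP in the gas phase is 6.9 kcal/mol higher than counted from the separated molecules. The depth of the complex is no sharp number here: in a double-zeta basis close partners borrow each other's basis functions, and that lowers both the complex and the transition state by a few kcal/mol against the separated molecules.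

Last, the far end of the path. The step shows a -44.2 kcal/mol reaction energy at B3LYP-D3(BJ)/def2-SVP in the gas phase, in electronic energy, between the minima at the two ends of the path. The step ends with a -51.8 kcal/mol reaction energy at ωB97M-V/def2-TZVP//B3LYP-D3(BJ)/def2-SVP in the gas phase, in electronic energy, between the minima at the two ends of the path.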